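`[H]/[N:9]=[NH+:2]/[CH-:1]C.N[CH2:8]O`

Five atoms make up the ring of reacting atoms at the saddle point: C1, N2 and N9 of `[H]/[N:9]=[NH+:2]/[CH-:1]C`, and C8 with its hydrogen H8 of `N[CH2:8]O`. Read from the drawn structures, the step is `[H]/[N:9]=[NH+:2]/[CH-:1]C.N[CH2:8]O>>C[CH:1]([NH:2][NH2:9])[CH:8](N)O`. C1 carries a formal negative charge and a methyl group, N2 carries the formal positive charge, and N9 is the terminal nitrogen. C8 of the second molecule bears an amino group and a hydroxyl group. In this step C8-C1 forms, N9-H8 forms, and C8-H8 breaks. In the drawing N2-N9 drops to a single bond. The outcome is the single product `C[CH:1]([NH:2][NH2:9])[CH:8](N)O`, in which the carbon with the amino and hydroxyl groups is attached to C1 and the transferred hydrogen rests on N9.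

The saddle point and the minima on both sides of it were optimised at B3LYP-D3(BJ)/def2-SVP; every other level enters as a single point on those structures. Two questions are open for this case. By how much does the barrier move when the level is changed while the structures are kept? And in which direction does each change go?

A convention is needed for the energies: what follows is electronic energy at B3LYP-D3(BJ)/def2-SVP in the gas phase wherever nothing else is named, with each barrier counted from the separated molecules. The shifts come in the order of the levels' names. According to the calculation, in electronic energy in the gas phase, the change from B3LYP-D3(BJ)/def2-SVP to B3LYP/def2-SVP//B3LYP-D3(BJ)/def2-SVP raises the barrier, counted from the separated molecules, by 5.8 kcal/mol. For the next level the calculation gives that, in electronic energy in the gas phase, the change from B3LYP-D3(BJ)/def2-SVP to M06-2X/def2-TZVP//B3LYP-D3(BJ)/def2-SVP raises the barrier, counted from the separated molecules, by 5.2 kcal/mol. For the remaining level it gives that, in electronic energy in the gas phase, the change from B3LYP-D3(BJ)/def2-SVP to ωB97M-V/def2-TZVP//B3LYP-D3(BJ)/def2-SVP raises the barrier, counted from the separated molecules, by 4.4 kcal/mol.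

What is shown concerns these levels and this one saddle point only. As for the barriers themselves, the calculation gives that, keeping the structures of the saddle point and of the minima on both sides as B3LYP-D3(BJ)/def2-SVP gave them, the barrier in electronic energy above the separated molecules in the gas phase is 33.4 kcal/mol at B3LYP-D3(BJ)/def2-SVP, 39.2 kcal/mol at B3LYP/def2-SVP, 38.7 kcal/mol at M06-2X/def2-TZVP and 37.8 kcal/mol at ωB97M-V/def2-TZVP.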